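`C[CH:4](ON)[C-:2]=[NH2+:5]`

I start with the ring. Three atoms take part: C4, C2 and H4. C4 and C2 are bonded to each other, and H4 moves across that bond. That makes a ring of three atoms at the transition state. I fix that picture and go on.

Now the whole molecule. The reactant is `C[CH:4](ON)[C-:2]=[NH2+:5]`. C4 carries a methyl group, an oxygen that bears an amino group, the hydrogen H4, and C2. C2 is drawn with a negative formal charge and a double bond to N5. N5 is drawn with a positive formal charge and two hydrogens. The product is `C/[C:4](ON)=[CH:2]\[NH2:5]`. There the former H4 sits on C2, and both formal charges are gone.

I list the changes in the drawing. C2-H4 forms. C4-H4 breaks. C4-C2 rises to a double bond. N5-C2 drops to a single bond. Four bonds, one hydrogen on the move.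

My questions. Where on the path does the transition state lie? How far along is each of the two bonds to H4 at that place? How high is the barrier? Does the path have one stage or several?

I need conventions before any number. For bonding, charges are IAO charges and bond orders are Wiberg bond orders in the IAO basis. For energies, unless something else is named, an energy here is an electronic energy at B3LYP-D3(BJ)/def2-SVP in the gas phase, and a barrier is counted from the minimum at the reactant end of the path.

I walk from the reactant end. I watch H4 and its distances to C4 and to C2. The calculation gives a point on the way up: at 28% of the stretch of the path in which the bonds change the electronic energy at B3LYP-D3(BJ)/def2-SVP in the gas phase is 17.5 kcal/mol above the minimum at the reactant end of the path, with C2-H4 at 1.54 Å (bond order 0.17), C4-H4 at 1.17 Å (0.72).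

Next I look for the top. Where is it? According to the calculation, the transition state lies at 55% of the stretch of the path in which the bonds change. I want the geometry of the three-atom ring there, so I look at the two distances to H4 again. The calculation gives them: at 55% of the stretch of the path in which the bonds change the electronic energy at B3LYP-D3(BJ)/def2-SVP in the gas phase is 27.3 kcal/mol above the minimum at the reactant end of the path, with C2-H4 at 1.30 Å (bond order 0.48), C4-H4 at 1.36 Å (0.41).

How do the two bonds to H4 compare at that place? In the calculation, at the transition state, C4-H4 and C2-H4 are about equally far along. I also want the midpoint of each change. For the new bond, the calculation finds that C2-H4 reaches half of its change at 55% of the stretch of the path in which the bonds change. For the old one, it finds that C4-H4 reaches half of its change at 52% of that stretch.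

What does this say about the position of the saddle point? By the calculation, judged by how far the bond changes have come, the transition state is central. And the stages? The calculation finds that the path has a single stage.

Now the height. The calculation gives a 27.3 kcal/mol barrier in electronic energy above the minimum at the reactant end of the path at B3LYP-D3(BJ)/def2-SVP in the gas phase. On the same geometries, a second treatment gives a 28.5 kcal/mol barrier in electronic energy above the minimum at the reactant end of the path at ωB97M-V/def2-TZVP//B3LYP-D3(BJ)/def2-SVP in the gas phase.

I finish the walk on the product side. H4 now belongs with C2, and I check what remains between H4 and C4. The calculation gives a point near the end: at 91% of the stretch of the path in which the bonds change the electronic energy at B3LYP-D3(BJ)/def2-SVP in the gas phase is 7.4 kcal/mol above the minimum at the reactant end of the path, with C2-H4 at 1.14 Å (bond order 0.85), C4-H4 at 1.71 Å (0.07).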